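`C/[N+:8]([CH2-:6])=[CH:9]/[C:2](C)=O.OC[C:1]#[CH:7]>>C[N:8]1[CH2:6][C:1](CO)=[CH:7][C@H:9]1[C:2](C)=O`

`C/[N+:8]([CH2-:6])=[CH:9]/[C:2](C)=O.c1ccc([C:1]#[CH:7])nc1>>C[N:8]1[CH2:6][C:1](c2ccccn2)=[CH:7][C@@H:9]1[C:2](C)=O`

As drawn, from left to right, either reaction is a 1,3-dipolar cycloaddition of an azomethine ylide to an alkyne.

The azomethine ylide is the same molecule in both reactions, the hydroxymethyl member and the 2-pyridyl member. Its N8 carries a methyl group and a formal positive charge. N8 is joined by a single bond to C6, a methylene end with a formal negative charge, and by a double bond to C9, a carbon with one hydrogen and an acetyl group, whose carbonyl carbon is C2. The partner in both is a terminal alkyne: C7 carries a hydrogen and C1 carries the substituent.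

Two bonds form in the same step as drawn: C9-C7 and C6-C1. No bond breaks. C7-C1 is a triple bond in the alkyne and a double bond in the product. N8 and C9 are joined by a double bond in the ylide and by a single bond in the product.

The one group that is changed is the substituent on C1. In the hydroxymethyl member it is a hydroxymethyl group, bonded to C1 through its carbon. In the 2-pyridyl member it is a pyridine ring, bonded to C1 through the ring carbon next to the ring nitrogen. C1 is a reacting atom, so the changed group sits directly on an atom that gains a bond.

Each product is neutral and holds a five-membered ring with one nitrogen and one carbon-carbon double bond. The ring runs N8, C6, C1, C7, C9, with the double bond between C1 and C7. N8 keeps its methyl group, C9 its acetyl group and C1 the changed group.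

Two barriers that lie 1.0 kcal/mol or less apart count as too close to call; the numbers compared are electronic energies in the gas phase; for either member a barrier is the height above the separated molecules; the energies at both levels rest on the geometries optimised at B3LYP-D3(BJ)/def2-SVP. The hydroxymethyl member's barrier stands at 5.1 kcal/mol and the 2-pyridyl member's at 4.0 kcal/mol at M06-2X/def2-TZVP; the 2-pyridyl member's is the lower by 1.1 kcal/mol. The barriers at ωB97M-V/def2-TZVP are 4.7 kcal/mol for the hydroxymethyl member and 3.3 kcal/mol for the 2-pyridyl member: the 2-pyridyl member has the lower one, by 1.4 kcal/mol. Set against M06-2X/def2-TZVP, ωB97M-V/def2-TZVP moves the hydroxymethyl member's barrier by -0.4 kcal/mol and the 2-pyridyl member's by -0.7 kcal/mol; the gap between the two, counted as the 2-pyridyl member's barrier less the hydroxymethyl member's, changes from -1.1 kcal/mol to -1.4 kcal/mol, by 0.3 kcal/mol. Across 77 counted pairs of 77 reactions in this class, by size, the median move is 0.6 kcal/mol for a barrier and 0.2 kcal/mol for a gap, and eight gaps of ten move by 0.3 kcal/mol or less; of the 51 pairs whose gap is called at M06-2X/def2-TZVP, the order is kept at ωB97M-V/def2-TZVP by 45, turned round by none and too close to call for 6; this pair is one of those counted. As for a further pair of this class, the gap at ωB97M-V/def2-TZVP is usually found within 0.3 kcal/mol of the gap at M06-2X/def2-TZVP; a single barrier is another matter: its median move, 0.6 kcal/mol, is at least twice the gap's, 0.2 kcal/mol; these numbers are on the change of level alone, not on how true either level is. For this pair the gap's move is 0.3 kcal/mol: within the 0.3 kcal/mol of eight in ten; the order of the two holds, with the 2-pyridyl member the lower at M06-2X/def2-TZVP as at ωB97M-V/def2-TZVP.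

How often such an estimate holds was counted on some computed cases of the class; for further cases it may hold less often.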